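`[Ru:1]<-1(<-[C]2N(C=CN2c2c(C)cccc2C)c2c(cccc2C)C)([Cl])(=[CH:4]c2ccc(cc2)F)(<-[CH:3]([C@@H]2OC(=N[C@H]2CO)c2ccc(C)cc2)=[CH2:2]1)[Cl]`

A: Through this whole step the fluorophenyl ring stays on C4, and the oxazoline ring, with its tolyl group and its hydroxymethyl arm, stays on C3. Both stereocentres of that oxazoline ring keep their drawn configuration. Here is the step, from a ruthenium benzylidene alkene complex to a ruthenacyclobutane: `[Ru:1]<-1(<-[C]2N(C=CN2c2c(C)cccc2C)c2c(cccc2C)C)([Cl])(=[CH:4]c2ccc(cc2)F)(<-[CH:3]([C@@H]2OC(=N[C@H]2CO)c2ccc(C)cc2)=[CH2:2]1)[Cl]>>[Ru:1]1(<-[C]2N(c3c(C)cccc3C)C=CN2c2c(C)cccc2C)([C@@H:4](c2ccc(F)cc2)[CH2:2][C@@H:3]1[C@@H]1OC(c2ccc(C)cc2)=N[C@H]1CO)([Cl])[Cl]`.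

B: Where do the numbers for this step come from?

A: Behind both energies and geometries stands OrbMol v2, a neural network potential. A second stage follows that first pass. OrbMol v2 approximates ωB97M-V/def2-TZVPD, and a small network taught at that level on similar steps corrected both geometries and energies.

B: Then let us read the drawing. The ligands on Ru1 at the start include a dixylyl imidazolylidene carbene and two chloride ligands. Which atoms take part in the change?

A: In the drawing C4-C2 forms; the side-on hold of the alkene gives way to a bond from C3 to Ru1. C4 is the benzylidene carbon, C3 carries the oxazoline ring, and C2 is the terminal methylene of the alkene. The double bond from Ru1 to C4 is drawn single at the end, and C3-C2 is drawn single as well. The new ring runs through Ru1, C4, C2 and C3, and C4 and C3 both appear as stereocentres in it. The step is a cycloaddition of a bound alkene to a ruthenium-carbon double bond.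

B: What does the drawing leave open? Does C2 keep any contact with Ru1 once the ring has formed, and which spin state does the complex carry?

A: The drawing omits it, but at the end C2 is in contact with Ru1. The complex was taken as a singlet throughout. This is one step of the cycle, from a complex taken as formed.

B: How does the shape travel along the path?

A: Take the ring closure first. C4-C2 is 2.09 Å at the transition state and 1.58 Å after the step. Then come the alkene carbons. At the saddle point C3-C2 is 1.42 Å; it is 1.36 Å before the step and 1.58 Å after the step. The contacts to the metal follow. Ru1-C3 moves from 2.10 Å in the transition state to 1.94 Å after the step. Ru1-C2 runs from 2.26 Å in the transition state to 2.21 Å after the step. The benzylidene carbon has its own account. Ru1-C4 is 1.84 Å before the step, 1.86 Å at the saddle and 1.97 Å after the step. One angle remains. The angle C4-Ru1-C3 passes from 111° before the step to 97° at the saddle and to 87° after the step.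

B: And how high is the climb?

A: Energies are gas-phase electronic energy, counted from the first minimum.

B: On that footing the step needs a 2.6 kcal/mol barrier. One initial conformer lies behind the barrier. Where does the ring land on the same scale?

A: The end lies 3.2 kcal/mol below the start. The calculation also gives 5.8 kcal/mol for the reverse step.

B: How far can these energies carry us?

A: One barrier of the step, forward or back, lies near the method's error. The electronic energies hold no zero-point energy.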